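`N#Cc1cccc([N:6]=[N+:8]=[N-:1])c1.c1cc([C:7]#[CH:2])co1`

The question is how the barrier of the reaction between an organic azide and `C#Cc1ccoc1` changes with the group on N6, and which other quantity changes from member to member along with it.

The position that varies is the group on N6, the azide nitrogen that carries a substituent. Six groups are tried there: 3-cyanophenyl in `N#Cc1cccc(N=[N+]=[N-])c1`, allyl in `C=CCN=[N+]=[N-]`, methoxymethyl in `COCN=[N+]=[N-]`, ethyl in `CCN=[N+]=[N-]`, isopropyl in `CC(C)N=[N+]=[N-]` and vinyl in `C=CN=[N+]=[N-]`. The other partner stays the same throughout. It is a terminal alkyne joined to a furan ring, and one ring carbon lies between the attachment point and the ring oxygen.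

All six members share one reaction, written out here with labels for the 3-cyanophenyl member: `N#Cc1cccc([N:6]=[N+:8]=[N-:1])c1.c1cc([C:7]#[CH:2])co1>>N#Cc1cccc(-[n:6]2[n:8][n:1][c:7](-c3ccoc3)[cH:2]2)c1`. The azide chain runs N6, N8, N1, with the formal positive charge on N8 in the middle and the formal negative charge on N1 at the end. In the alkyne, C2 is the carbon that bears hydrogen, and C7 is the carbon that bears the furan ring. Two bonds form, N6-C2 and N1-C7. The product holds a new ring of five atoms: N6, N8 and N1 in a row, then C7 and C2. The varying group stays on N6, the furan ring stays on C7, and the hydrogen stays on C2. The furan ring itself carries no labelled atom in this reaction.

What differs sits directly on N6, one of the two nitrogen atoms that take up a new bond. N8, N1, C2 and C7 are drawn alike in every member. Sorted by the atom attached to N6, the members fall into two groups. In four of them N6 is bonded to a saturated carbon. In the ethyl member that carbon is a methylene bearing a methyl group, and in the isopropyl member it bears two methyl groups and one hydrogen. In the methoxymethyl member the methylene bears an oxygen, which in turn carries a methyl group, and in the allyl member the methylene bears a carbon-carbon double bond. In the other two members N6 is bonded to an unsaturated carbon. In the vinyl member this is a carbon of a carbon-carbon double bond. In the 3-cyanophenyl member it is a carbon of a benzene ring, with one ring carbon between it and the carbon that bears the cyano group.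

How high is the barrier for each of these groups? Energies are given in electronic energy at ωB97M-V/def2-TZVP//B3LYP-D3(BJ)/def2-SVP in the gas phase and a barrier is counted from the separated molecules, unless something else is named. Taking the members in pairs, the barrier in electronic energy above the separated molecules at ωB97M-V/def2-TZVP//B3LYP-D3(BJ)/def2-SVP in the gas phase for the 3-cyanophenyl member, 19.9 kcal/mol, and that for the allyl member, 19.2 kcal/mol, are about the same. For the next pair, the barrier in electronic energy above the separated molecules at ωB97M-V/def2-TZVP//B3LYP-D3(BJ)/def2-SVP in the gas phase for the methoxymethyl member, 19.2 kcal/mol, and that for the ethyl member, 19.7 kcal/mol, are about the same. The remaining two members make up a third pair: the barrier in electronic energy above the separated molecules at ωB97M-V/def2-TZVP//B3LYP-D3(BJ)/def2-SVP in the gas phase for the vinyl member, 20.6 kcal/mol, is higher than that for the isopropyl member, 19.4 kcal/mol. Over all six, the calculation arrives at a range of 1.4 kcal/mol between the lowest and the highest value of the barrier in electronic energy above the separated molecules at ωB97M-V/def2-TZVP//B3LYP-D3(BJ)/def2-SVP in the gas phase in the series.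

Which other quantity changes from member to member along with the barrier? Take the reaction energy. Every member ends in the same kind of ring with the same furan ring on C7, and the products differ in the group on N6 alone. In rising order of the reaction energy in electronic energy between the separate, relaxed molecules of the two sides at ωB97M-V/def2-TZVP//B3LYP-D3(BJ)/def2-SVP in the gas phase: the ethyl member, -75.5 kcal/mol, and the allyl member, -75.3 kcal/mol, and the isopropyl member, -75.0 kcal/mol, and the methoxymethyl member, -74.7 kcal/mol, about the same; the vinyl member, -72.3 kcal/mol, and the 3-cyanophenyl member, -71.4 kcal/mol, about the same.

The next quantity lies in the two new bonds. Charges are IAO charges and bond orders are Wiberg bond orders in the IAO basis, at B3LYP-D3(BJ)/def2-SVP. Where on the path does the transition state stand? The transition state is early in all six members. How far has each of N6-C2 and N1-C7 come at that point? For the 3-cyanophenyl member, N6-C2 stands at 22% of its change in bond order at the transition state of the 3-cyanophenyl member, and N1-C7 stands at 23% of its change in bond order. N1-C7 and N6-C2 are about equally far along at the transition state of the 3-cyanophenyl member. Turning to the isopropyl member, with its saturated carbon on N6, N6-C2 stands at 23% of its change in bond order at the transition state of the isopropyl member, and N1-C7 stands at 20% of its change in bond order. At the transition state of the isopropyl member, N6-C2 and N1-C7 are about equally far along. The vinyl member has its double bond directly on N6: N6-C2 stands at 22% of its change in bond order at the transition state of the vinyl member, and N1-C7 stands at 22% of its change in bond order. N6-C2 and N1-C7 are about equally far along at the transition state of the vinyl member.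

The next quantity is the charge on N6, the atom that bears the varying group. With a saturated carbon on N6, the calculation has N6 with a charge of -0.19 e at the transition state of the ethyl member, N6 with a charge of -0.20 e at the transition state of the isopropyl member and N6 with a charge of -0.22 e at the transition state of the methoxymethyl member. The allyl member, from the same group, has N6 with a charge of -0.19 e at the transition state of the allyl member. The two members with an unsaturated carbon on N6 have N6 with a charge of -0.16 e at the transition state of the vinyl member and N6 with a charge of -0.17 e at the transition state of the 3-cyanophenyl member.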